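`C/[N+:5]([CH2-:9])=[CH:4]\C#N.COC(=O)[CH:6]=[CH2:7]`

Student: Two new bonds, C4-C7 and C9-C6, have to be made in this step; what else changes, and what sits on the reacting atoms?

Tutor: Start from the reaction as drawn: `C/[N+:5]([CH2-:9])=[CH:4]\C#N.COC(=O)[CH:6]=[CH2:7]>>COC(=O)[C@H:6]1[CH2:9][N:5](C)[C@@H:4](C#N)[CH2:7]1`. The step drawn here, read from left to right, is a 1,3-dipolar cycloaddition of an azomethine ylide to an alkene.

The left-hand molecule, `[CH2-:9]/[N+:5](C)=[CH:4]/C#N`, is the ylide. Its centre is N5, which bears a formal positive charge and carries a methyl group. N5 is bonded to C9, a methylene end with a formal negative charge, and by a double bond to C4. C4 holds one hydrogen and the cyano group. The other molecule, `[CH2:7]=[CH:6]C(=O)OC`, is methyl acrylate. Its double bond joins C6 and C7. C6 holds one hydrogen and the methyl ester group, and C7 is a methylene end.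

Two bonds form and none breaks as drawn. C4, the carbon with the cyano group, bonds to the methylene end C7, and the methylene end C9 bonds to C6, the carbon with the ester group. C7-C6 and C4-N5 each drop to a single bond. C9-N5 is drawn as a single bond on both sides of the arrow.

The product, `COC(=O)[C@@H:6]1[CH2:7][C@H:4](C#N)[N:5](C)[CH2:9]1`, has a new five-membered ring of N5 and four carbons. N5 is now a neutral ring nitrogen that keeps its methyl group, and C4 and C6 are stereocentres. The transition state of this step is endo, with the ester carbonyl group s-cis to the reacting C7-C6 double bond.

Counted from the complex of the two partners: electronic energies, gas phase, geometries from B3LYP-D3(BJ)/def2-SVP throughout. At B3LYP-D3(BJ)/def2-SVP the saddle point lies 8.8 kcal/mol below the separated molecules and above the complex to which they first bind, 10.5 kcal/mol below them: the barriers here count from that complex. Keep basis-set superposition in mind: with a double-zeta basis, partners that sit close use each other's basis functions, so the complex and the saddle point both come out a few kcal/mol too low relative to the separated molecules. Between B3LYP-D3(BJ)/def2-SVP and ωB97M-V/def2-TZVP this step's barrier moves by +0.5 kcal/mol: from 1.7 kcal/mol to 2.2 kcal/mol. Its class, 308 steps computed alike, has a median of +1.5 kcal/mol for that change, with eight of ten from +0.4 kcal/mol to +2.5 kcal/mol: this step lies inside that span. A next step of this class computed alike: its barrier at B3LYP-D3(BJ)/def2-SVP plus the class's median, give or take 1.1 kcal/mol, is what to expect at ωB97M-V/def2-TZVP: it held in eight of ten or more of these steps. On this step itself 1.7 kcal/mol with the median added gives 3.2 kcal/mol, 1.0 kcal/mol from the 2.2 kcal/mol at ωB97M-V/def2-TZVP: within that allowance; without the median added the miss is 0.5 kcal/mol; this step is one of the 308 steps counted.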